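Structures first. I read the dipole as `COc1ccc([CH:3]=[N+:1]=[N-:2])cc1`. C3 carries a hydrogen and a methoxyphenyl ring. N1 is the middle nitrogen and N2 the end nitrogen. One alkyne is `FC(F)C[C:7]#[CH:9]`, and the other is `FC(F)(F)OC[C:7]#[CH:9]`. In both, C7 is the inner alkyne carbon and carries a methylene. C9 is the terminal alkyne carbon and carries a hydrogen.

I write the step out as `COc1ccc([CH:3]=[N+:1]=[N-:2])cc1.FC(F)C[C:7]#[CH:9]>>COc1ccc([C@H:3]2[N:1]=[N:2][CH:9]=[C:7]2CC(F)F)cc1`. C3-C7 forms. N2-C9 forms. A ring of five atoms closes. C3-N1 drops to a single bond, and C7-C9 goes from triple to double as drawn.

What differs between the two reactions? One group. The methylene on C7 bears a difluoromethyl group in one member and a trifluoromethoxy group in the other. That methylene is bonded to C7, so the varied group sits on no reacting atom and next to none. I note that and move on to what the forecaster made of it.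

The forecaster reasoned that the methoxyphenyl ring would make the dipole the donor toward the alkyne. It reasoned that a stronger pull on the triple bond should speed the addition. The forecaster judged both groups to be acceptors acting through one saturated carbon. It thought the trifluoromethoxy group the somewhat stronger acceptor. It expected the trifluoromethoxy member to have a marginally lower barrier. The forecaster concluded that the two barriers would come out about the same.

What follows is electronic energy at ωB97M-V/def2-TZVP on geometries from B3LYP-D3(BJ)/def2-SVP in the gas phase, with each barrier counted from the separated molecules, wherever nothing else is named. The blind forecast that the two barriers would come out about the same does not hold: the barrier in electronic energy above the separated molecules at ωB97M-V/def2-TZVP//B3LYP-D3(BJ)/def2-SVP in the gas phase for the difluoromethyl member, 14.8 kcal/mol, is higher than that for the trifluoromethoxy member, 12.8 kcal/mol. Now the gap between them: the blind forecast of 0.4 kcal/mol for the gap between the two barriers in electronic energy above the separated molecules at ωB97M-V/def2-TZVP//B3LYP-D3(BJ)/def2-SVP in the gas phase came out 1.6 kcal/mol too small. Taking the two members side by side, the barrier in electronic energy above the separated molecules at ωB97M-V/def2-TZVP//B3LYP-D3(BJ)/def2-SVP in the gas phase of the trifluoromethoxy member lies 2.0 kcal/mol below that of the difluoromethyl member.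

Next I look inside each transition state. The varied group stands on the methylene at C7. The bond to ask about is C3-C7, then N2-C9. Bond orders are Wiberg bond orders in the IAO basis, at B3LYP-D3(BJ)/def2-SVP. At the transition state of the difluoromethyl member, C3-C7 and N2-C9 are about equally far along. I turn to the other member: C3-C7 and N2-C9 are about equally far along at the transition state of the trifluoromethoxy member. Where on the path do they stand? The transition state is early in both members. Setting the geometries and bond orders beside each other, the two members are about the same in the C3-C7 distance, the N2-C9 distance, the mean share of their change in bond order that the two forming bonds have made and the synchronicity, all at the transition state.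

Where does the step end? The reaction energy in electronic energy between the separate, relaxed molecules of the two sides at ωB97M-V/def2-TZVP//B3LYP-D3(BJ)/def2-SVP in the gas phase for the difluoromethyl member, -55.1 kcal/mol, is higher than that for the trifluoromethoxy member, -56.4 kcal/mol.

One more look at the barriers. The barrier in electronic energy above the separated molecules at B3LYP-D3(BJ)/def2-SVP in the gas phase for the trifluoromethoxy member, 8.7 kcal/mol, is lower than that for the difluoromethyl member, 11.5 kcal/mol.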